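The reactant `N[C:5](=O)[C:4](=O)C/[CH:9]=[CH:6]\N` carries two carbonyl carbons side by side: C4, a ketone carbon, and C5, the carbon of a primary amide. A methylene group joins C4 to C9, and C9 is doubly bonded to C6, which bears an amino group. The product `N[C:5](=O)[CH:6](N)[CH:9]1C[C:4]1=O` holds a three-membered ring made of C9, the methylene carbon and C4, with the ketone oxygen kept on C4. The amide carbon now sits on C6, next to the amino group. Setting the two drawings side by side gives the list of changes. C4-C9 forms and closes the small ring. C5-C6 forms. C5-C4 breaks. C6-C9 drops to a single bond. The four reacting atoms C4, C5, C6 and C9 make up a ring of four atoms at the transition state.

From the structures alone, the forecaster reasoned that a three-membered ring with a carbonyl carbon in it would make the product costly, and that the barrier should be high for that reason. The forecaster argued that an amide carbon should be a reluctant migrating group. It thought that the amino group on C6 could ease the charge building there but would not remove the cost of the small ring. The forecaster expected C5-C4 to be clearly stretched, since the closure at C4 should be advanced before C6 could receive C5. The forecaster expected C5-C6 to remain long, because C6 would have to turn and pyramidalise to meet C5. It concluded that the breaking bond should be further along than the forming one.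

The saddle point and the energies are the RGD1 data set's: electronic energies at B3LYP-D3/TZVP in the gas phase, each side as the set optimised it. The set assigned the saddle point to this reaction with a trained classifier and reports no path followed from it at a DFT level. Bond orders (Wiberg, IAO basis) and IAO charges are ours, at B3LYP-D3(BJ)/def2-SVP on the set's geometries. The optimised saddle point has C5-C6 at 2.30 Å and C4-C9 at 1.51 Å and C5-C4 at 2.12 Å at the transition state. For the new bond to the amide carbon, the forecast of 2.25 Å for C5-C6 came out 0.05 Å too short, which counts as a hit. The forecast of 2.02 Å for C5-C4 came out 0.10 Å too short, which counts as a hit. The next question is how far each bond has come in bond order. On the ring closure against the new amide bond: at the transition state, C5-C6 is less advanced than C4-C9. In shares of the change, C4-C9 has made 87% of its change in bond order at the transition state, and C5-C6 has made 29% of its change in bond order. The breaking bond is set against the closure too: at the transition state, C5-C4 is less advanced than C4-C9, and C5-C4 has made 65% of its change in bond order at the transition state. As to the two bonds at C5, the blind forecast that C5-C4 would be further along than C5-C6 at the transition state has the numbers leaning in its favour: they put C5-C4 ahead, though not by enough on every measure for a firm call. The saddle point is late. How high does this four-membered arrangement stand? The calculation finds a barrier of 78.9 kcal/mol above the reactant. Regarding that height, the blind forecast of 46.0 kcal/mol for the barrier came out 32.9 kcal/mol too low. Comparing the two sides yields a reaction energy that comes to 32.9 kcal/mol. The way back has a reverse barrier above the product that comes to 46.0 kcal/mol.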